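`C[C@H:4]1[C:5](=[O:9])[CH2:2][CH:3]=[C:1]1C1CC1`

The bonds that have to break are C4-C5 and C2-C5, and the step as drawn forms no bond between atoms that were apart: `C[C@H:4]1[C:5](=[O:9])[CH2:2][CH:3]=[C:1]1C1CC1>>C/[CH:4]=[C:1](\C1CC1)[CH:3]=[CH2:2].[C-:5]#[O+:9]`. As drawn, from left to right, this step is a cheletropic loss of carbon monoxide from a cyclic ketone to a diene. The reactant is a cyclic ketone with a five-membered ring of carbon atoms. Its carbonyl carbon is C5, double-bonded to O9 and single-bonded to C4 and C2. C2 is a methylene group bonded to C3. C3 carries one hydrogen and is double-bonded to C1. C1 carries a cyclopropyl group and is single-bonded to C4. C4 carries a methyl group and one hydrogen, and it is drawn as a stereocentre. On the product side stand two separate molecules. One is an open-chain diene whose chain of reacting carbons runs C4, C1, C3, C2. In it, C4-C1 rises to a double bond, C1-C3 drops to a single bond, and C3-C2 rises to a double bond. C2 is the methylene end of this diene, and C4 is an alkene carbon bearing the methyl group and one hydrogen. The other molecule is carbon monoxide, made of C5 and O9 alone. C5-O9 is drawn there as a triple bond, with a formal negative charge on C5 and a formal positive charge on O9. One set of geometries, optimised at B3LYP-D3(BJ)/def2-SVP, serves both levels; each reaction energy is taken between the separate, relaxed molecules of the two sides; all energies are electronic energies in the gas phase. The reaction energy of this step is 24.2 kcal/mol at M06-2X/def2-TZVP, 25.9 kcal/mol at ωB97M-V/def2-TZVP; the shift is +1.7 kcal/mol. For this class (454 counted steps), the median shift is +1.8 kcal/mol, with eight of ten between +1.0 kcal/mol and +2.6 kcal/mol; this step is among those counted and lies inside that span. As to a further step of the class, the reaction energy at ωB97M-V/def2-TZVP is estimated as the one at M06-2X/def2-TZVP plus 1.8 kcal/mol, with a margin of 0.8 kcal/mol, that span's farthest reach from its median; such a margin covers the move from one level to the other and says nothing of the error left at the second. This step by the rule: 24.2 kcal/mol plus 1.8 kcal/mol comes to 26.0 kcal/mol; at ωB97M-V/def2-TZVP the calculation gives 25.9 kcal/mol; the difference, 0.1 kcal/mol, is inside the margin.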